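In `CCC[CH2:8][CH2:3][O:9][C:4](C)=[O:6]>>CCC[CH:8]=[CH2:3].C[C:4](=[O:9])[OH:6]`, the acetate group sits on a methylene carbon, C3, at the end of an unbranched chain of five carbons. Through the ester oxygen O9, C3 is tied to the carbonyl carbon C4, which also bears a methyl group and the carbonyl oxygen O6. The neighbouring chain carbon C8 is a second methylene: it is bonded to C3 and to a propyl chain, and H8 is one of its two hydrogens. The reactant, pentyl acetate, is neutral and open-chain, and so are both products. On the right stand a terminal alkene of five carbons and acetic acid.

As drawn, from left to right, this step is an ester pyrolysis (syn elimination of an acid from a carboxylic or carbonic ester).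

Six bonds change between the named atoms. H8-O6 forms, the one bond here between atoms that share none in the reactant. H8-C8 breaks, and C3-O9 breaks, which parts the five-carbon chain from the acetate unit. The other three bonds stay in place and change their order: C8-C3 rises to a double bond, O9-C4 rises to a double bond, and C4-O6 drops to a single bond. The propyl chain and the methyl group on C4 take no part in these changes. At the saddle point the reacting atoms form a ring of six atoms: H8, C8, C3, O9, C4 and O6. In the alkene, C3 is now a methylene end, and C8 bears one hydrogen and the propyl chain. In the acid, the former H8 sits on O6, and O9 is now the carbonyl oxygen on C4.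

Gas phase, electronic energies, barriers from the reactant at its lowest located minimum; the geometries come from B3LYP-D3(BJ)/def2-SVP. This step's barrier reads 47.5 kcal/mol at B3LYP/def2-SVP and 48.7 kcal/mol at B3LYP-D3(BJ)/def2-SVP, a move by +1.2 kcal/mol. Of its class 151 steps are computed alike: for them that move has a median of -0.2 kcal/mol, and eight of ten lie between -1.1 kcal/mol and +0.7 kcal/mol: this step lies over the upper end of that span. The class's median move, -0.2 kcal/mol, is small: what counts on a next step of this class computed alike is the allowance: the barrier at B3LYP/def2-SVP with the median added came within 0.9 kcal/mol of the barrier at B3LYP-D3(BJ)/def2-SVP in eight of ten or more of these steps. For this step the sum is 47.3 kcal/mol and the barrier at B3LYP-D3(BJ)/def2-SVP 48.7 kcal/mol: 1.4 kcal/mol apart, outside the allowance; taken as it is, the barrier at B3LYP/def2-SVP misses that at B3LYP-D3(BJ)/def2-SVP by 1.2 kcal/mol; this step is itself among the 151 steps counted.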